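Student: What has to happen for `[H]/N=C/C/[C-:3]=[O+:6]\[H]` and `C[CH2:9]C` to end up as the single molecule `[H]/N=C/CC(O)C(C)C`?

Tutor: Count the bonds. C3-H9 forms, C3-C9 forms, and C9-H9 breaks. The labelled reaction reads `[H]/N=C/C/[C-:3]=[O+:6]\[H].C[CH2:9]C>>[H]/N=C/C[CH:3]([OH:6])[CH:9](C)C`. C3 is the carbon drawn with a formal negative charge, double-bonded to O6, which carries the formal positive charge and a hydrogen. On its other side C3 holds a methylene group that leads on to the imine end. C9 is the middle carbon of propane, with two methyl groups and the hydrogen H9. In the product C3 holds both the former H9 and C9, so one carbon atom has gone into the bond between the other two. C3, H9 and C9 are the three reacting atoms, and at the saddle point they form a ring of three atoms.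

The drawing leaves several things open. How long are the three changing bonds at the saddle point? Which of the two new bonds to C3 has come further? Does the saddle point look more like the two reactants or more like the product?

Take the geometry to begin with. The calculation gives lengths of 1.20 Å for C3-H9 and 2.33 Å for C3-C9 and 1.42 Å for C9-H9 at the transition state.

Lengths of different kinds of bond are awkward to compare, and bond orders help here; by bond order is meant the Wiberg bond order in the IAO basis, by charge the IAO charge, at B3LYP-D3(BJ)/def2-SVP on the data set's geometries. For the two new bonds, the calculation finds that the bond order of C3-C9 at the transition state, 0.50, is smaller than that of C3-H9, 0.63. Set against what each bond has to change between the two sides, C3-H9 has made 68% of its change in bond order at the transition state, and C3-C9 has made 51% of its change in bond order. For the breaking bond, C9-H9 has made 68% of its change in bond order. Of the two bonds to C9, C9-H9 is further along than C3-C9 at the transition state. On the position of the saddle point, the calculation finds that on average the three forming and breaking bonds stand at 63% of their change in bond order at the transition state, and the transition state is late.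

What about O6, which is drawn double-bonded to C3 in the reactant and single-bonded in the product? The calculation gives a C3-O6 bond order of 1.18 at the transition state.

Now to the heights, and a word on how they are counted: barriers are counted from the separate reactants, each as the data set optimised it on its own; unless something else is named they are given in electronic energy, in the gas phase, at B3LYP-D3/TZVP. The saddle point and the energies, at B3LYP-D3/TZVP, come from the RGD1 data set, which assigned the saddle point to this reaction with a trained classifier and reports no path followed from it at a DFT level; ours, on the data set's geometries, are the bond orders and charges, at B3LYP-D3(BJ)/def2-SVP. The climb from the reactant side comes out as a barrier in electronic energy at B3LYP-D3/TZVP in the gas phase (above the separate reactants, each as the data set optimised it on its own) that comes to 15.1 kcal/mol. How do the two sides compare? The calculation gives a -68.2 kcal/mol reaction energy in electronic energy at B3LYP-D3/TZVP in the gas phase (between the molecules of the two sides, each as the data set optimised it on its own). For the way back, the calculation gives a reverse barrier in electronic energy at B3LYP-D3/TZVP in the gas phase (above the product as the data set optimised it on its own) that comes to 83.3 kcal/mol.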